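Groups at the reacting atoms, read off `C/[N+:6]([CH2-:8])=[CH:1]/[C:7](C)=O.CO[CH:5]=[CH2:9]>>CO[C@H:5]1[C@@H:1]([C:7](C)=O)[N:6](C)[CH2:8][CH2:9]1`: C1 holds one hydrogen and an acetyl group, with C7 as its carbonyl carbon; N6 holds a methyl group; C8 is a methylene end; C5 holds one hydrogen and a methoxy group; C9 is the methylene end of the alkene. As drawn, from left to right, this step is a 1,3-dipolar cycloaddition of an azomethine ylide to an alkene. On the left stand two molecules. The ylide `[CH2-:8]/[N+:6](C)=[CH:1]\[C:7](C)=O` is neutral overall, with a formal positive charge on N6, a formal negative charge on C8, and a carbon-nitrogen double bond at N6. The alkene `[CH2:9]=[CH:5]OC` is methyl vinyl ether, its double bond running between C5 and C9. On the right stands one molecule, `CO[C@@H:5]1[CH2:9][CH2:8][N:6](C)[C@@H:1]1[C:7](C)=O`, which has no formal charges and is a five-membered ring of one nitrogen and four carbons. Two bonds are new: C1-C5 forms and joins the acetyl-bearing carbon to the methoxy-bearing carbon, and C8-C9 forms and joins the two methylene ends. No bond breaks as drawn. C5-C9 drops to a single bond. The carbon-nitrogen double bond at N6 drops to a single bond as well, and the formal charges on N6 and C8 are gone. C1 and C5 are stereocentres in the product as drawn. One set of geometries, optimised at B3LYP-D3(BJ)/def2-SVP, serves both levels; by reaction energy is meant the difference between the separate, relaxed molecules of the two sides; the energies are electronic, in the gas phase. This step's reaction energy is -48.3 kcal/mol at B3LYP-D3(BJ)/def2-SVP and -40.5 kcal/mol at B3LYP-D3(BJ)/def2-TZVP; that is a shift of +7.8 kcal/mol. For this class (449 counted steps), the median shift is +6.7 kcal/mol, with eight of ten between +5.9 kcal/mol and +8.0 kcal/mol; this step, one of those counted, lies inside that span. Given a further step of the class, the reaction energy at B3LYP-D3(BJ)/def2-TZVP is estimated as the one at B3LYP-D3(BJ)/def2-SVP plus 6.7 kcal/mol, give or take 1.3 kcal/mol, that span's farthest reach from its median; such a margin covers the move from one level to the other and says nothing of the error left at the second. On this step: -48.3 kcal/mol plus 6.7 kcal/mol gives -41.6 kcal/mol, against -40.5 kcal/mol at B3LYP-D3(BJ)/def2-TZVP; 1.1 kcal/mol apart, inside the margin. B3LYP-D3(BJ)/def2-TZVP puts this step's reaction energy too high: on the same geometries ωB97M-V/def2-TZVP gives -53.4 kcal/mol.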